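We begin at the reactant end of the path, with the structures on the board: `O=[N+]([O-])c1ccc([C:7](/[CH:2]=[CH:3]\[CH3:8])=[O:1])cc1>>O=[N+]([O-])c1ccc(/[C:7](=[CH:2]/[CH:3]=[CH2:8])[OH:1])cc1`. Let us read the left side slowly. The carbonyl carbon C7 carries O1 and an aromatic ring with a nitro group at the para position. C7 is also bonded to C2, C2 is doubly bonded to C3, and C3 carries C8, a methyl carbon with H8 among its three hydrogens. Counting along the chain from O1, we pass C7, C2, C3 and C8, and H8 stands at the end of it. Now the right side. The former H8 stands on O1, C8 is a methylene end, and C7 still carries the ring with its nitro group.

The step drawn here, read from left to right, is a [1,5] sigmatropic shift of hydrogen from a methyl group, cis to the carbonyl group, to the oxygen of an enone or enal, giving a dienol.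

So the drawing asks for these changes. H8-C8 breaks and H8-O1 forms. C8-C3 rises to a double bond and C2-C7 rises to a double bond. C3-C2 drops to a single bond and C7-O1 drops to a single bond. Those are the drawn changes; what they leave open is how high the path climbs and where its transition state lies.

We fix our terms next. The setting, unless another is named: electronic energy, B3LYP-D3(BJ)/def2-SVP, the gas phase, with a barrier measured from the minimum at the reactant end of the path. The bond orders are of Wiberg's kind, in the IAO basis.

We walk along the path with our eyes on H8 and its two partners, C8 and O1. 27% of the way along the stretch of the path in which the bonds change, the electronic energy at B3LYP-D3(BJ)/def2-SVP in the gas phase lies 20.2 kcal/mol above the minimum at the reactant end of the path; H8-O1 measures 1.50 Å (bond order 0.17), H8-C8 measures 1.18 Å (0.71).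

Where does the transition state lie? The transition state is reached at 42% of the stretch of the path in which the bonds change. How high does the path stand at that point? The calculation finds a 26.8 kcal/mol barrier above the minimum at the reactant end of the path, in electronic energy at B3LYP-D3(BJ)/def2-SVP in the gas phase. Beside it we write a 30.0 kcal/mol barrier above the minimum at the reactant end of the path, in electronic energy at ωB97M-V/def2-TZVP//B3LYP-D3(BJ)/def2-SVP in the gas phase.

How far have the forming and breaking bonds come at the transition state? At the transition state the two forming and breaking bonds stand, on average, at 52% of their change in bond order; under 40% counts as early and over 60% as late, so it is central; the per cent of the stretch measures something else, the place on the way. Along the path the bonds change in one stage.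

We read H8, C8 and O1 once more. 94% of the way along the stretch of the path in which the bonds change, the electronic energy at B3LYP-D3(BJ)/def2-SVP in the gas phase lies 13.1 kcal/mol above the minimum at the reactant end of the path; H8-O1 measures 0.98 Å (bond order 0.77), H8-C8 measures 1.87 Å (0.07).

At 94% of that stretch the path is not yet at its end: the energy there lies 4.3 kcal/mol above the minimum at the product end of the path. The step comes to an 8.8 kcal/mol reaction energy between the minima at the two ends of the path, in electronic energy at B3LYP-D3(BJ)/def2-SVP in the gas phase.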